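`CC(=O)OCC[S:7][O:8][CH2:3][C:1]#[CH:4]`

An ethylene chain capped by an acetoxy group sits on the sulfur atom S7, and a terminal alkyne sits next to the methylene carbon C3, in the reaction `CC(=O)OCC[S:7][O:8][CH2:3][C:1]#[CH:4]>>CC(=O)OCC[S@:7]([CH:4]=[C:1]=[CH2:3])=[O:8]`. The step drawn here, read from left to right, is a [2,3]-sigmatropic rearrangement of a propargylic sulfenate to an allenyl sulfoxide.

The reactant `[CH:4]#[C:1][CH2:3][O:8][S:7]CCOC(C)=O` and the product are isomers: every atom stays, and only the connections among five of them differ. In the reactant these five atoms are linked in an unbranched sequence, S7, O8, C3, C1, C4. S7 is divalent, bonded to O8 and to the first methylene carbon of the chain. O8 is bonded to S7 and to C3. C3 bears two hydrogens and is bonded to C1, and C1 shares the triple bond with C4, which bears the one alkyne hydrogen. The acetoxy group is attached through its ester oxygen to the second methylene carbon of the chain, two carbons from S7. The carbonyl group, the ester oxygen and both methylene carbons of the chain keep the bonds they have on both sides of the arrow, and each hydrogen stays on its carbon.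

One bond forms and one breaks: C4-S7 forms, joining the two ends of the sequence, and C3-O8 breaks. Three bonds change their order. C1-C3 rises to a double bond, O8-S7 rises to a double bond, and C4-C1, a triple bond in the reactant, drops to a double bond. At the saddle point the reacting atoms S7, O8, C3, C1 and C4 form a ring of five atoms. The product `[CH2:3]=[C:1]=[CH:4][S@:7](=[O:8])CCOC(C)=O` is a sulfoxide whose sulfur S7, drawn with a defined configuration, bears O8, the chain and an allenyl group. In that group C1 links C4 and C3, C4 bears one hydrogen and C3 two.

Both barriers count from the reactant at its lowest located minimum, at B3LYP-D3(BJ)/def2-SVP in the gas phase, with geometries and harmonic frequencies of that level; in this class one molecule passes through the saddle point. Vibrations keep half a quantum each even at absolute zero: the zero-point energy; its change on the way to the saddle point goes into the barrier. In electronic energy 22.5 kcal/mol, with zero-point energy 21.1 kcal/mol: this reaction's correction comes to -1.4 kcal/mol. Over 66 counted reactions of the class: a median of -1.5 kcal/mol, -1.8 kcal/mol to -1.3 kcal/mol for four in five. For a further reaction of the class: its electronic barrier less 1.5 kcal/mol, margin 0.3 kcal/mol: enough in at least four of five counted reactions. Here: 21.0 kcal/mol with the median correction, 21.1 kcal/mol by the calculation: 0.1 kcal/mol apart, inside the margin.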